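Question: how does `C=C1CC=C(O)N1` contract to `[H]/N=C(\O)[C@H]1CC1=C`, where on the path does the transition state lie, and how high is the barrier?

The labelled reaction is `C=[C:4]1C[CH:2]=[C:1](O)[NH:3]1>>[H]/[N:3]=[C:1](\O)[C@H:2]1C[C:4]1=C`. The reactant is a ring of five atoms. C1 bears a hydroxyl group and is joined to N3 on one side and, by a double bond, to C2 on the other. N3 carries one hydrogen and is also joined to C4. C4 bears a methylene group outside the ring, and one ring methylene carbon links C4 to C2. In the product C2, C4 and that linking carbon make a ring of three atoms, while C1 with its hydroxyl group and N3 stands outside it. The bond C4-C2 forms. The bond N3-C4 breaks. N3-C1 rises to a double bond, and C1-C2 drops to a single bond. C4 thus passes from N3 to C2 across C1.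

The forecaster reasoned that no intermediate could be stabilised once the ring opens, so the path should run in one stage. The forecaster thought that the hydroxyl group and the nitrogen lone pair would let C2 attack C4. It reasoned that the methylene group on C4 would support C4 while the bond to nitrogen lengthens, so N3-C4 was expected to change before C4-C2. The forecaster judged that the small ring would cost more than the new double bond to nitrogen returns. From such an energy balance and a stretched geometry the forecaster expected a late transition state. The barrier should, to the forecaster, be that of a thermal shift of an alkyl group over three atoms.

Two conventions come before the numbers. For the energies, barriers are counted from the minimum at the reactant end of the path; unless something else is named they are given in electronic energy, in the gas phase, at B3LYP-D3(BJ)/def2-SVP. For the bonds, by bond order is meant the Wiberg bond order in the IAO basis, by charge the IAO charge.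

The path is now followed from the reactant end, with an eye on the two distances from C4. At the start, 2% into the stretch of the path in which the bonds change, the electronic energy at B3LYP-D3(BJ)/def2-SVP in the gas phase stands at 13.6 kcal/mol above the minimum at the reactant end of the path; C4-C2 is 2.26 Å long (bond order 0.01), N3-C4 is 1.47 Å long (0.98). The next thing to look for is the top of the profile. In the calculation the transition state comes at 65% of the stretch of the path in which the bonds change. The four reacting atoms form a ring there, and 65% into the stretch of the path in which the bonds change, the electronic energy at B3LYP-D3(BJ)/def2-SVP in the gas phase stands at 77.2 kcal/mol above the minimum at the reactant end of the path; C4-C2 is 1.98 Å long (bond order 0.46), N3-C4 is 2.13 Å long (0.34). The climb to this point comes out as a barrier of 77.2 kcal/mol in electronic energy above the minimum at the reactant end of the path at B3LYP-D3(BJ)/def2-SVP in the gas phase. A second level on the same geometries yields a barrier of 78.0 kcal/mol in electronic energy above the minimum at the reactant end of the path at ωB97M-V/def2-TZVP//B3LYP-D3(BJ)/def2-SVP in the gas phase. On the height, the blind forecast of 52.0 kcal/mol for the barrier in electronic energy above the minimum at the reactant end of the path at B3LYP-D3(BJ)/def2-SVP in the gas phase lies 25.2 kcal/mol under the calculated value. As to the place of the saddle point, the blind forecast that the transition state would be late does not hold: judged by how far the bond changes have come, the transition state is central.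

What remains is how the two bonds at C4 share the path. By the computed bond orders N3-C4 reaches half of its change at 54% of the stretch of the path in which the bonds change, and C4-C2 reaches half of its change at 66% of that stretch. Concerning the sequence, the blind forecast that N3-C4 would change before C4-C2 along the path has the numbers leaning in its favour: they put N3-C4 ahead, though not by enough on every measure for a firm call. The forecast that the path would run in one stage holds: the path has a single stage.

Beyond the top, the same two distances are read once again at the product end of the stretch, where 100% into the stretch of the path in which the bonds change, the electronic energy at B3LYP-D3(BJ)/def2-SVP in the gas phase stands at 47.2 kcal/mol above the minimum at the reactant end of the path; C4-C2 is 1.65 Å long (bond order 0.87), N3-C4 is 2.38 Å long (0.04).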